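One bond has to form in `COC(=O)c1ccc([C:4]#[N+:8][N-:5][C:9](OC)=[O:3])cc1>>COC(=O)c1ccc(-[c:4]2[o:3][c:9](OC)[n:5][n:8]2)cc1`, namely C4-O3, and no bond has to break. The step drawn here, read from left to right, is a ring closure of an N-acyl nitrile imine to a 1,3,4-oxadiazole. The ring closes through the carbonyl oxygen of the alkoxycarbonyl group on nitrogen, not through that group's alkoxy oxygen.

The structures show what lies around the reacting atoms. C4 is the carbon end of the triple bond C4-N8, and it also bears a benzene ring with a methyl ester group at the para position. That ester group takes no part in the drawn changes. N8 carries the formal positive charge and N5 the formal negative charge. N5 is joined to C9, which bears a methoxy group and is doubly bonded to O3. The chain therefore runs from C4 through N8, N5 and C9 to O3, so joining its two ends closes a ring. The product holds a five-membered ring with the aryl group and the methoxy group as its two substituents. With that ring drawn in alternating bonds, C9-O3 drops to a single bond, N5-C9 rises to a double bond, and C4-N8 stands as a double bond.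

Several questions are open. How close are C4 and O3 at the saddle point, how much of the bonding has changed there, and how high is the climb? The optimised structure has C4-O3 at 2.23 Å at the transition state, and the end of the path has C4-O3 at 1.38 Å at the product end of the path.

By bond order is meant the Wiberg bond order in the IAO basis, by charge the IAO charge, at B3LYP-D3(BJ)/def2-SVP. How far has the new bond come? The saddle point shows a bond order of 0.23 for C4-O3 at the transition state, and C4-O3 has made 20% of its change in bond order. The other bonds of the chain show a bond order of 2.16 for C4-N8, a bond order of 1.56 for C9-O3 and a bond order of 1.17 for N5-C9.

What happens to the charges on the two atoms that meet? The carbon end has a charge of 0.10 e on C4 at the reactant end of the path and a charge of 0.21 e on C4 at the transition state. The oxygen end has a charge of -0.49 e on O3 at the reactant end of the path and a charge of -0.47 e on O3 at the transition state.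

Where does this point lie between reactant and product? This is an early transition state, and the path has a single stage.

That leaves the energies of the step. Energies are given in free energy (harmonic, 1 M) at PBE0-D3(BJ)/def2-TZVP//B3LYP-D3(BJ)/def2-SVP in the gas phase, unless something else is named, and a barrier is counted from the reactant at its lowest located minimum. The climb comes out as a 12.3 kcal/mol barrier in free energy (harmonic, 1 M) above the reactant at its lowest located minimum at PBE0-D3(BJ)/def2-TZVP//B3LYP-D3(BJ)/def2-SVP in the gas phase. The path ends with a reaction energy of -23.2 kcal/mol in free energy (harmonic, 1 M) between the separate, relaxed molecules of the two sides at PBE0-D3(BJ)/def2-TZVP//B3LYP-D3(BJ)/def2-SVP in the gas phase.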